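`C[N+:4](C)([C@@H:9](c1ccccc1)[CH:1]=[CH2:6])[O-:3]`

C6-O3 and C9-N4 are the bonds to be made and broken in `C[N+:4](C)([C@@H:9](c1ccccc1)[CH:1]=[CH2:6])[O-:3]>>C[N:4](C)[O:3][CH2:6]/[CH:1]=[CH:9]\c1ccccc1`. As drawn, from left to right, this step is a [2,3]-Meisenheimer rearrangement of an allylic amine oxide. The reactant is a neutral molecule with separated formal charges: N4 is positive, O3 is negative, and the two atoms share a single bond. Two methyl groups and C9 complete the four bonds of N4. C9 is a stereocentre; it carries a hydrogen, a phenyl group and C1, and C1 is double-bonded to the terminal methylene carbon C6. The product is a neutral hydroxylamine derivative in which no atom carries a formal charge. On the product side C6-O3 is the new bond, which places O3 between N4 and the methylene carbon C6. C9-N4 is gone, and N4 is a neutral amine nitrogen with three single bonds. In the three-carbon chain C6-C1 drops to a single bond and C1-C9 rises to a double bond. C9 is no longer a stereocentre. The new double bond is drawn with the phenyl group on C9 and C6 on C1 cis to each other. Everything here is at B3LYP-D3(BJ)/def2-SVP in the gas phase, the geometries and harmonic frequencies too; the two reaction energies told here are taken between the reactant and the product, each at its lowest located minimum, as the product side's energy less the reactant side's; in this class one molecule becomes another. A correction of +0.3 kcal/mol leads from this step's reaction energy of -17.8 kcal/mol in electronic energy to -17.5 kcal/mol with zero-point energy. The correction is a change in zero-point energy, the energy that every vibration keeps even at absolute zero: no molecule is gained or lost here, so the correction reflects stiffer or softer vibrations, not more or fewer of them. Taking every class together, over 17,607 computed steps in which one molecule becomes another, none larger than 26 non-hydrogen atoms, the corrections have their median at 0.0 kcal/mol; -0.9 kcal/mol to +1.9 kcal/mol holds four in five; for a step whose class is not counted, that gives the rule by the count of molecules: the electronic reaction energy as it stands, margin 1.9 kcal/mol. Among 91 counted steps of this class the median correction is -0.6 kcal/mol; -1.0 kcal/mol to -0.1 kcal/mol holds four in five; the step told here stands over that range. On a further step of the class the estimate of the reaction energy with zero-point energy is its electronic reaction energy less 0.6 kcal/mol, with a margin of 0.5 kcal/mol, and at least four in five of the counted corrections lie that near the median; neither margin says how accurate a reaction energy is at this level: each measures the spread of the correction; this class's margin exceeds half of its median correction (0.5 kcal/mol against 0.6 kcal/mol): four in five counted steps are corrected the same way, by anything from -1.0 kcal/mol to -0.1 kcal/mol, so the class's rule gives the sign rather than the amount. This step by the count of molecules: -17.8 kcal/mol unchanged, against -17.5 kcal/mol from the calculation, a gap of 0.3 kcal/mol, inside the count's margin of 1.9 kcal/mol. By the class's median, -17.8 kcal/mol less 0.6 kcal/mol, the estimate for this step is -18.4 kcal/mol: a gap of 0.9 kcal/mol to the computed -17.5 kcal/mol, outside the class's margin of 0.5 kcal/mol; here the rule by the count of molecules comes nearer.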